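Look first at what sits on the reacting carbons in `CO[C:2]1=[CH:9][CH:7]=[CH:8]CC1.C[C:6]#[C:5]C=O>>CO[C@@:2]12CC[C@@H:8]([CH:7]=[CH:9]1)[C:6](C)=[C:5]2C=O`. The methoxy group stands on C2, at one end of the four-carbon run C2, C9, C7, C8 inside the six-membered ring, and the other end, C8, carries a hydrogen. On the alkyne, C5 bears the aldehyde group and C6 bears a methyl group. Two bonds form, C2-C5 and C8-C6. C2-C9 and C7-C8 each drop to a single bond, C5-C6 drops from a triple to a double bond, and C9-C7 rises to a double bond.

The step drawn here, read from left to right, is a Diels-Alder reaction with an alkyne as the dienophile. Turning an acyl group about its bond to the alkyne carbon can give more than one saddle point, and only one of them is given here, so its barrier is not shown to be the lowest; a check of eight reactions of amide, aldehyde, trifluoromethyl ketone and diester alkynes (b3lyp-d3bj with def2-svp, up to five starts each) found two to four, the two lowest about the same in height on six, close on two.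

The forecaster reasoned that the six-membered ring would hold the diene in the reacting shape and that little would be paid for this on the way to the transition state. The methoxy group on C2 should push electron density toward C8, and the aldehyde group should make C6 the more electron-poor end. The forecaster argued that joining C8 to C6 would suit that polarisation and should bring the barrier down. The methyl group on C6 should add some resistance, and a triple bond was thought to be a stiffer partner than a double bond. The forecaster judged the barrier from these points. For the reaction energy, the forecaster reasoned that trading two pi bonds for two sigma bonds would be a favourable exchange. It thought the aldehyde would recover part of its lost conjugation from the new double bond that carries it. The forecaster concluded that the step should run downhill.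

Now to the calculation: here the level is ωB97M-V/def2-TZVP//B3LYP-D3(BJ)/def2-SVP in the gas phase, energies are told in electronic energy and a barrier is measured from the separated molecules, save where something else is named. The bare count gives an 18.6 kcal/mol barrier in electronic energy above the separated molecules at ωB97M-V/def2-TZVP//B3LYP-D3(BJ)/def2-SVP in the gas phase. The blind forecast of 17.0 kcal/mol for the barrier in electronic energy above the separated molecules at ωB97M-V/def2-TZVP//B3LYP-D3(BJ)/def2-SVP in the gas phase proved 1.6 kcal/mol too low, which counts as a hit.

A chemist planning a reaction wants more than the bare count, so take the kinds of energy in turn. With the vibrations' zero-point energy included, the calculation has a 20.2 kcal/mol barrier in electronic energy with zero-point energy above the separated molecules at ωB97M-V/def2-TZVP//B3LYP-D3(BJ)/def2-SVP in the gas phase. Enthalpy comes next, with a 19.5 kcal/mol barrier in enthalpy above the separated molecules at ωB97M-V/def2-TZVP//B3LYP-D3(BJ)/def2-SVP in the gas phase. Harmonic free energy brings a 34.4 kcal/mol barrier in free energy (harmonic, 1 atm) above the separated molecules at ωB97M-V/def2-TZVP//B3LYP-D3(BJ)/def2-SVP in the gas phase. At B3LYP-D3(BJ)/def2-SVP in the gas phase, free energy (harmonic, 1 atm) in place of electronic energy raises the barrier, counted from the separated molecules, by 15.8 kcal/mol.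

Grimme's treatment of low modes places each vibration's entropy between that of a harmonic oscillator and that of a free rotor, with softer vibrations closer to the rotor, while zero-point energy and enthalpy stay harmonic. That treatment gives a 34.3 kcal/mol barrier in free energy (low modes after Grimme, 1 atm) above the separated molecules at ωB97M-V/def2-TZVP//B3LYP-D3(BJ)/def2-SVP in the gas phase. The molar standard state brings a 32.5 kcal/mol barrier in free energy (harmonic, 1 M) above the separated molecules at ωB97M-V/def2-TZVP//B3LYP-D3(BJ)/def2-SVP in the gas phase. With the low modes treated after Grimme, the same standard state brings a 32.4 kcal/mol barrier in free energy (low modes after Grimme, 1 M) above the separated molecules at ωB97M-V/def2-TZVP//B3LYP-D3(BJ)/def2-SVP in the gas phase.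

All of that counts from the separated molecules. The two partners also form a complex at the reactant end of the path, and from there the calculation has a 24.1 kcal/mol barrier in electronic energy above the complex of the two partners at ωB97M-V/def2-TZVP//B3LYP-D3(BJ)/def2-SVP in the gas phase. In molar free energy, the same start gives a 27.7 kcal/mol barrier in free energy (harmonic, 1 M) above the complex of the two partners at ωB97M-V/def2-TZVP//B3LYP-D3(BJ)/def2-SVP in the gas phase.

How far apart do the two starting points lie? Counted from the complex of the two partners the barrier in electronic energy at B3LYP-D3(BJ)/def2-SVP in the gas phase is 7.9 kcal/mol higher than counted from the separated molecules. One caution: in a basis of this size each partner borrows the other's basis functions once the two are close, which lowers the complex and the transition state by a few kcal/mol against the separated molecules (basis-set superposition).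

Last comes where the step leads. The path has a reaction energy that comes to -39.1 kcal/mol in electronic energy between the minima at the two ends of the path at ωB97M-V/def2-TZVP//B3LYP-D3(BJ)/def2-SVP in the gas phase. The calculation also has a reaction energy that comes to -36.5 kcal/mol in electronic energy between the minima at the two ends of the path at B3LYP-D3(BJ)/def2-SVP in the gas phase. The step has a reaction energy that comes to -46.5 kcal/mol in electronic energy between the separate, relaxed molecules of the two sides at ωB97M-V/def2-TZVP//B3LYP-D3(BJ)/def2-SVP in the gas phase. The blind forecast of -40.0 kcal/mol for the reaction energy in electronic energy between the separate, relaxed molecules of the two sides at ωB97M-V/def2-TZVP//B3LYP-D3(BJ)/def2-SVP in the gas phase proved 6.5 kcal/mol too high.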